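The diene `[CH2:3]=[CH:5][C:8](=[CH2:9])Br` carries a bromine on C8, an inner carbon, and the methylene end C9 sits right beside it. The other methylene end, C3, has C5 as its neighbour, and C5 bears only a hydrogen. The aldehyde `COCC[CH:6]=[O:2]` has its carbonyl carbon C6 on a two-carbon chain that ends in a methoxy group.

The whole step as drawn: `Br[C:8]([CH:5]=[CH2:3])=[CH2:9].COCC[CH:6]=[O:2]>>COCC[C@@H:6]1[CH2:9][C:8](Br)=[CH:5][CH2:3][O:2]1`

As drawn, from left to right, this step is a hetero-Diels-Alder reaction of a diene with a heterodienophile.

What has to change? C9-C6 forms and C3-O2 forms. C6-O2 drops to a single bond, C9-C8 drops to a single bond, C5-C3 drops to a single bond, and C8-C5 rises to a double bond. The product has a ring of six atoms, with the bromine still on C8.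

The saddle point and the minima on both sides were optimised at B3LYP-D3(BJ)/def2-SVP. At the saddle point the reacting atoms form a ring of six atoms, and its shape is endo. Every other level here is a single point on those geometries. How high is the barrier at the geometry's own level, what do the other levels give, and how far do their numbers stand from it?

The setting, unless another is named: electronic energy, B3LYP-D3(BJ)/def2-SVP, the gas phase, with a barrier measured from the separated molecules.

Reaching the saddle point costs a 19.5 kcal/mol barrier above the separated molecules, in electronic energy at B3LYP-D3(BJ)/def2-SVP in the gas phase. With a change of basis set, the calculation gives an 18.5 kcal/mol barrier above the separated molecules, in electronic energy at B3LYP-D3(BJ)/6-31G(d)//B3LYP-D3(BJ)/def2-SVP in the gas phase. A further basis set brings a 22.9 kcal/mol barrier above the separated molecules, in electronic energy at B3LYP-D3(BJ)/def2-TZVP//B3LYP-D3(BJ)/def2-SVP in the gas phase. The dispersion term is then left out. The same structures now carry a 27.4 kcal/mol barrier above the separated molecules, in electronic energy at B3LYP/def2-SVP//B3LYP-D3(BJ)/def2-SVP in the gas phase. Changing the basis set there yields a 26.4 kcal/mol barrier above the separated molecules, in electronic energy at B3LYP/6-31G(d)//B3LYP-D3(BJ)/def2-SVP in the gas phase. The last level in the series assigns a 21.3 kcal/mol barrier above the separated molecules, in electronic energy at M06-2X/6-31G(d)//B3LYP-D3(BJ)/def2-SVP in the gas phase.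

Now the reaction energies, level by level in the same order. The step from reactants to product has a reaction energy that comes to -29.4 kcal/mol between the separate, relaxed molecules of the two sides, in electronic energy at B3LYP-D3(BJ)/def2-SVP in the gas phase. Next stands a reaction energy that comes to -29.7 kcal/mol between the separate, relaxed molecules of the two sides, in electronic energy at B3LYP-D3(BJ)/6-31G(d)//B3LYP-D3(BJ)/def2-SVP in the gas phase. Then comes a reaction energy that comes to -22.6 kcal/mol between the separate, relaxed molecules of the two sides, in electronic energy at B3LYP-D3(BJ)/def2-TZVP//B3LYP-D3(BJ)/def2-SVP in the gas phase. The series continues with a reaction energy that comes to -23.6 kcal/mol between the separate, relaxed molecules of the two sides, in electronic energy at B3LYP/def2-SVP//B3LYP-D3(BJ)/def2-SVP in the gas phase. After that stands a reaction energy that comes to -23.9 kcal/mol between the separate, relaxed molecules of the two sides, in electronic energy at B3LYP/6-31G(d)//B3LYP-D3(BJ)/def2-SVP in the gas phase. It closes with a reaction energy that comes to -35.8 kcal/mol between the separate, relaxed molecules of the two sides, in electronic energy at M06-2X/6-31G(d)//B3LYP-D3(BJ)/def2-SVP in the gas phase.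

How far does each barrier stand from that of the geometry's own level? Taking the basis sets in turn, with B3LYP-D3(BJ)/def2-SVP as the reference, B3LYP-D3(BJ)/6-31G(d)//B3LYP-D3(BJ)/def2-SVP moves the barrier, counted from the separated molecules, by no more than 1.0 kcal/mol, in electronic energy in the gas phase: the two values count as about the same. Next, with B3LYP-D3(BJ)/def2-SVP as the reference, B3LYP-D3(BJ)/def2-TZVP//B3LYP-D3(BJ)/def2-SVP gives a barrier, counted from the separated molecules, that is 3.4 kcal/mol higher, in electronic energy in the gas phase. Among the levels that leave out the dispersion term, with B3LYP-D3(BJ)/def2-SVP as the reference, B3LYP/6-31G(d)//B3LYP-D3(BJ)/def2-SVP gives a barrier, counted from the separated molecules, that is 6.9 kcal/mol higher, in electronic energy in the gas phase. Finally, with B3LYP-D3(BJ)/def2-SVP as the reference, M06-2X/6-31G(d)//B3LYP-D3(BJ)/def2-SVP gives a barrier, counted from the separated molecules, that is 1.8 kcal/mol higher, in electronic energy in the gas phase.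

And what does the dispersion term do to this barrier? At B3LYP-D3(BJ)/def2-SVP, in electronic energy, the D3(BJ) dispersion term lowers the barrier, counted from the separated molecules, by 7.9 kcal/mol. Outside that comparison, ωB97M-V/def2-TZVP, which benchmarks usually find more accurate, gives this step a barrier of 24.7 kcal/mol and a reaction energy of -29.8 kcal/mol on the same geometries.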